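`COC(=O)c1ccc([C@@H](C)[CH:2]=[O+:3][BH3-:7])cc1`

What stands on the reacting atoms? C2 is a carbonyl carbon that carries one hydrogen and a stereogenic carbon neighbour, and that neighbour bears a methyl group, a hydrogen and a six-membered carbon ring. The six-membered ring has a methyl ester group at its para position. On its other side C2 is joined by a double bond to O3, and O3 carries B7, a boron atom with three hydrogens, one of them named H7.

What does the step look like as drawn? It is `COC(=O)c1ccc([C@@H](C)[CH:2]=[O+:3][BH3-:7])cc1>>COC(=O)c1ccc([C@@H](C)[CH2:2][O:3][BH2:7])cc1`. The reactant has a formal plus on O3 and a formal minus on B7. The product has neither, so all of its atoms are drawn neutral.

Which bonds change? H7 leaves B7 and arrives at C2: H7-C2 forms and B7-H7 breaks. C2-O3 drops to a single bond. B7-O3 is drawn as a single bond on both sides. One bond forms and one breaks, as drawn, and no second molecule enters. B7 and C2 are both bonded to O3, so H7 moves between two atoms that share one neighbour.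

What happens to the neighbours of each atom? B7 has four neighbours in the reactant, O3 and three hydrogens, and three in the product, O3 and two hydrogens. C2 has three neighbours in the reactant and four in the product, where it is a methylene carbon between O3 and the stereogenic carbon. O3 has two neighbours on both sides.

What stays as it was? The methyl ester group, the six-membered ring, the methyl group and the stereogenic carbon are drawn alike on both sides.

How high is the saddle point between these two structures?

Energies are electronic, at B3LYP-D3(BJ)/def2-SVP; the barrier is counted from the minimum at the reactant end of the path; each number in a solvent rests on single points at the gas-phase geometries and is set against the gas phase; 0.5 kcal/mol or less counts as about the same. The calculation finds for the transfer of H7 from B7 to C2 a barrier of 15.0 kcal/mol in the gas phase.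

Acetonitrile raises the barrier by 3.3 kcal/mol in the conductor-like model and raises it by 3.8 kcal/mol in SMD. Toluene raises the barrier by 1.8 kcal/mol in the conductor-like model and raises it by 1.7 kcal/mol in SMD. In the conductor-like model the barrier comes out 1.5 kcal/mol higher in acetonitrile than in toluene.

The charges are IAO charges. The named atoms are the carbonyl carbon C2, its oxygen O3, the boron B7 on that oxygen and the hydrogen H7 on that boron; at them H7-C2 forms, B7-H7 breaks and C2-O3 drops to a single bond. The named atoms bear 0.15 e more charge, whatever its sign, at the transition state than at the reactant end of the path. In every 100 steps computed alike whose named atoms bear over 0.10 e more charge, signs aside, at the transition state, acetonitrile in the conductor-like model lowers the barrier in 62, raises it in 17 and leaves it about the same in 21: this step belongs to the 17 with the higher barrier; in SMD acetonitrile raises this step's barrier.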